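`[CH2:8]=[N+:5]=[N-:9].CS(=O)(=O)[C:4]#[N:7]`

What happens to this ring closure when one hydrogen on C8 is replaced by an acetyl group?

One group is the whole difference between your two reactions. Take `C=[N+]=[N-]`, put an acetyl group in place of one hydrogen on its carbon, and you have `CC(=O)C=[N+]=[N-]`. The partner `CS(=O)(=O)C#N` stays exactly as it is in both cases.

Let us read the hydrogen member as drawn, with its reacting atoms labelled: `[CH2:8]=[N+:5]=[N-:9].CS(=O)(=O)[C:4]#[N:7]>>CS(=O)(=O)[C:4]1=[N:7][N:9]=[N:5][CH2:8]1`. The chain runs C8, N5, N9, and the partner offers C4 and N7. Two new bonds form, C8-C4 and N9-N7, and they close a ring of five atoms. As drawn, C8-N5 drops to a single bond and C4-N7 drops to a double bond. The acetyl group therefore sits directly on C8, an atom that gains a bond in this step.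

That placement leaves several open questions. How high is the barrier in each member? How long are the two new bonds at the transition state, and how far have they come? How evenly do they change? Where does the step end?

Begin with the energies. What follows is electronic energy at ωB97M-V/def2-TZVP on geometries from B3LYP-D3(BJ)/def2-SVP in the gas phase wherever nothing else is named, with each barrier counted from the separated molecules. For the barrier of this ring closure, from the hydrogen member to the acetyl member the barrier in electronic energy above the separated molecules at ωB97M-V/def2-TZVP//B3LYP-D3(BJ)/def2-SVP in the gas phase goes up by 7.1 kcal/mol, from 4.9 kcal/mol to 12.0 kcal/mol. For comparison, the barrier in electronic energy above the separated molecules at B3LYP-D3(BJ)/def2-SVP in the gas phase for the acetyl member, 4.2 kcal/mol, is higher than that for the hydrogen member, -0.9 kcal/mol.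

Now look at each transition state, one bond at a time. Start with C8-C4, the new bond on the carbon that carries the change. C8-C4 at the transition state of the acetyl member, 1.92 Å, is shorter than that bond at the transition state of the hydrogen member, 1.98 Å. Move across the ring to N9-N7, the new bond between the two nitrogen ends. N9-N7 at the transition state of the hydrogen member, 2.62 Å, is longer than that bond at the transition state of the acetyl member, 2.43 Å.

Lengths give one view, and bond orders give another. Bond orders are Wiberg bond orders in the IAO basis, at B3LYP-D3(BJ)/def2-SVP. How far have the two forming bonds come? The mean share of their change in bond order that the two forming bonds have made at the transition state of the acetyl member, 34%, is larger than that at the transition state of the hydrogen member, 28%. Which of them is further on in each member? C8-C4 is further along than N9-N7 at the transition state of the hydrogen member, and C8-C4 is further along than N9-N7 at the transition state of the acetyl member. How evenly do the two change? The synchronicity at the transition state of the hydrogen member, 0.57, and that at the transition state of the acetyl member, 0.62, are about the same. Where on the path do these saddle points stand? The transition state is early in both members.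

Then comes the end of the step. Both products carry the ring of five atoms, with the acetyl group on C8 in one of them. The reaction energy in electronic energy between the separate, relaxed molecules of the two sides at ωB97M-V/def2-TZVP//B3LYP-D3(BJ)/def2-SVP in the gas phase for the acetyl member, -13.8 kcal/mol, is higher than that for the hydrogen member, -25.5 kcal/mol.

And how does the C8-C4 distance at the transition state stand beside the barrier?

In this pair the lower barrier in electronic energy above the separated molecules at ωB97M-V/def2-TZVP//B3LYP-D3(BJ)/def2-SVP in the gas phase goes with the longer C8-C4 distance at the transition state.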